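Take the trifluoromethoxy reaction as drawn: `C=C/[CH:2]=[N+:4](/C)[CH2-:1].C/[CH:5]=[CH:8]/OC(F)(F)F>>C=C[C@@H:2]1[N:4](C)[CH2:1][C@H:8](OC(F)(F)F)[C@H:5]1C`. Beside it, you have the cyanomethyl reaction: `C=C/[CH:2]=[N+:4](/C)[CH2-:1].C/[CH:5]=[CH:8]/CC#N>>C=C[C@H:2]1[N:4](C)[CH2:1][C@@H:8](CC#N)[C@@H:5]1C`. Both share one partner, `C=C/[CH:2]=[N+:4](/C)[CH2-:1]`, and you can read its groups straight off: a vinyl group on C2, a methyl group on N4, and C1 as a bare methylene end. Now the alkene. It has a methyl group on C5 in both reactions. What differs, then? One group, the one on C8: trifluoromethoxy, joined through its oxygen, against cyanomethyl, joined through a methylene carbon.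

Where does that group sit relative to the reacting atoms? Directly on one of them. C1-C8 forms, C2-C5 forms, and a ring of five atoms closes, with N4 inside it. C5-C8 drops to a single bond, and C2-N4 does too. You see, then, that the change has been made on an atom that gains a bond, and that C5 stands right next to it.

That leaves you with three questions. What happens to the barrier? What happens at the transition state, at each new bond and on each reacting atom? And where does each reaction end?

What follows is electronic energy at ωB97M-V/def2-TZVP on geometries from B3LYP-D3(BJ)/def2-SVP in the gas phase, with each barrier counted from the separated molecules, wherever nothing else is named. For this pair of alkenes, from the trifluoromethoxy member to the cyanomethyl member the barrier in electronic energy above the separated molecules at ωB97M-V/def2-TZVP//B3LYP-D3(BJ)/def2-SVP in the gas phase goes up by 1.1 kcal/mol, from 2.3 kcal/mol to 3.4 kcal/mol.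

Now turn to the transition states. Bond orders are Wiberg bond orders in the IAO basis and charges are IAO charges, at B3LYP-D3(BJ)/def2-SVP. How far along the path do they stand? The transition state is early in both members.

The group sits on C8, so ask about C1-C8 and then about C2-C5. How far has each bond come in the two members, and what charge sits on the atoms at the far ends of the new bonds, C1 and C2? The two members are about the same in the share of its change in bond order that C2-C5 has made, the share of its change in bond order that C1-C8 has made, the charge on C2 and the charge on C1, all at the transition state.

That leaves the two alkene carbons. What charge does C8 itself carry? The charge on C8 at the transition state of the cyanomethyl member, -0.16 e, is more negative than that at the transition state of the trifluoromethoxy member, -0.01 e. And its neighbour C5? Here you find a charge of -0.17 e on C5 at the transition state of the trifluoromethoxy member, beside a charge of -0.15 e on C5 at the transition state of the cyanomethyl member.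

Where does each reaction end? The products are `C=C[C@H]1[C@H](C)[C@@H](OC(F)(F)F)CN1C` and `C=C[C@@H]1[C@@H](C)[C@H](CC#N)CN1C`. Set their energies side by side: the reaction energy in electronic energy between the separate, relaxed molecules of the two sides at ωB97M-V/def2-TZVP//B3LYP-D3(BJ)/def2-SVP in the gas phase for the trifluoromethoxy member, -71.1 kcal/mol, and that for the cyanomethyl member, -70.2 kcal/mol, are about the same.

One comparison remains, and you can place it beside the barriers you met above. The barrier in electronic energy above the separated molecules at B3LYP-D3(BJ)/def2-SVP in the gas phase for the trifluoromethoxy member, -0.1 kcal/mol, and that for the cyanomethyl member, 0.5 kcal/mol, are about the same.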